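`C[C:5](C)(C1OCCO1)[c:3]1[n:9][o:8][c:6](=O)[o:4]1>>C[C:5](C)(C1OCCO1)[N:9]=[C:3]=[O:4].O=[C:6]=[O:8]`

`C[C:5](C)(c1ccc(F)cc1)[c:3]1[n:9][o:8][c:6](=O)[o:4]1>>C[C:5](C)(c1ccc(F)cc1)[N:9]=[C:3]=[O:4].O=[C:6]=[O:8]`

Taken from left to right as drawn, the one reaction is a loss of carbon dioxide from a dioxazolone to an isocyanate (the Lossen type) and so is the other.

Both members start from the same five-membered ring, a dioxazolone. In the 1,3-dioxolan-2-yl member and in the 4-fluorophenyl member alike, that ring is made up of C3, N9, O8, C6 and O4, with a carbonyl oxygen on C6. C3 carries C5, a quaternary carbon with two methyl groups on it. The right-hand side of each reaction holds two separate molecules, an isocyanate and carbon dioxide. The isocyanate is the chain of N9, C3 and O4, attached to C5 through N9. The carbon dioxide is made up of C6, O8 and the carbonyl oxygen of C6.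

The right-hand side has one new bond, C5-N9. Three bonds of the left-hand side are gone: C5-C3, N9-O8 and C6-O4. C3-O4 rises to a double bond. O8-C6 rises to a double bond as well.

The group that differs stands on C5, itself an atom whose bonds change. The 1,3-dioxolan-2-yl member has its 1,3-dioxolan-2-yl group there, joined through the ring carbon between the two oxygens. The 4-fluorophenyl member has its 4-fluorophenyl group there, joined through the ring carbon opposite the fluorine. On both sides of each reaction the group is attached directly to C5, with C5 between it and C3 on the left-hand side and between it and N9 on the right-hand side.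

The reaction energies compared are electronic ones, for the gas phase; the same structures, those optimised at B3LYP-D3(BJ)/def2-SVP, are used at both levels; two reaction energies within 1.0 kcal/mol of each other are too close to call; otherwise the more negative one is named as the lower; both reaction energies are defined alike: the difference between the separate, relaxed molecules of the two sides, with the left-hand side subtracted. The 1,3-dioxolan-2-yl member has a reaction energy of -43.4 kcal/mol at B3LYP-D3(BJ)/def2-SVP, the 4-fluorophenyl member one of -41.7 kcal/mol, so that the 1,3-dioxolan-2-yl member lies 1.7 kcal/mol lower. The 1,3-dioxolan-2-yl member's reaction energy at ωB97M-V/def2-TZVP amounts to -40.4 kcal/mol, the 4-fluorophenyl member's to -38.5 kcal/mol, so that the 1,3-dioxolan-2-yl member lies 1.9 kcal/mol lower. Subtracting the 1,3-dioxolan-2-yl member's reaction energy from the 4-fluorophenyl member's gives the energy of a formal exchange: the 4-fluorophenyl member's reaction forwards, the 1,3-dioxolan-2-yl member's backwards. The 1,3-dioxolan-2-yl member's reaction energy shifts by +3.0 kcal/mol between B3LYP-D3(BJ)/def2-SVP and ωB97M-V/def2-TZVP; the 4-fluorophenyl member's shifts by +3.2 kcal/mol: the difference goes from +1.7 kcal/mol to +1.9 kcal/mol, a change of 0.2 kcal/mol. For 269 pairs from 190 reactions of the class, 0.2 kcal/mol is the median size of a difference's change, 3.2 kcal/mol that of a reaction energy's shift; in eight pairs out of ten the change is 0.4 kcal/mol or less; 104 pairs can be ranked at B3LYP-D3(BJ)/def2-SVP, and at ωB97M-V/def2-TZVP the ranking is unchanged in 98, reversed in none and lost, as too close, in 6; this pair was itself counted. Given a further pair from this class, no correction is applied: the difference at B3LYP-D3(BJ)/def2-SVP is taken over at ωB97M-V/def2-TZVP, and eight times out of ten that misses by 0.4 kcal/mol or less; in 98 of the 104 ranked pairs the lower member stays the same; the 0.2 kcal/mol of a difference compares with 3.2 kcal/mol for a reaction energy on its own: at least double; the accuracy of either level is not what these counts test. This pair's own difference changes by 0.2 kcal/mol between the two settings, within the rule's 0.4 kcal/mol; at B3LYP-D3(BJ)/def2-SVP as at ωB97M-V/def2-TZVP, the lower reaction energy belongs to the 1,3-dioxolan-2-yl member.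

How often such an estimate holds was counted on some computed cases of the class; for further cases it may hold less often.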